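Read the drawing first and claim nothing beyond it: `FC(F)(F)[C:2]#[N+:9][O-:6].C[C@H](Br)[CH:4]=[O:8]>>C[C@H](Br)[C@@H:4]1[O:6][N:9]=[C:2](C(F)(F)F)[O:8]1`. Partner A is `[O-:6][N+:9]#[C:2]C(F)(F)F`, which bears C2, O6 and N9, and partner B is `C[C@H](Br)[CH:4]=[O:8]`, which bears C4 and O8. In partner A, the trifluoromethyl group stands directly on C2; C2 is bonded to N9 and N9 to O6, with a formal plus charge on N9 and a formal minus charge on O6. In partner B, C4 carries one hydrogen and a double bond to O8, and next to C4 lies a carbon bearing bromine and a methyl group. The step drawn here, read from left to right, is a 1,3-dipolar cycloaddition of a nitrile oxide to a carbonyl group.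

What has to change? Two bonds form, C2-O8 and O6-C4, and the product holds a five-membered ring. The triple bond C2-N9 becomes a double bond, and O8-C4 drops to a single bond. The drawing leaves the route open: is there an intermediate on the way, or a single saddle point? The path has a single stage. Is the saddle point a genuine one, and what moves in it? The optimised structure has a single imaginary frequency of 427i cm-1, and of the stretching of the two forming bonds in the imaginary mode, C2-O8 makes up 67%.

At that point the reacting atoms form a ring of five atoms. How long are the new links there? The structure shows C2-O8 at 1.92 Å and O6-C4 at 2.27 Å at the transition state. For scale, the finished ring has C2-O8 measuring 1.35 Å at the product end of the path and O6-C4 measuring 1.44 Å.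

Lengths alone leave open how much bonding exists. Bond orders are Wiberg bond orders in the IAO basis and charges are IAO charges, at B3LYP-D3(BJ)/def2-SVP. The saddle point carries a C2-O8 bond order of 0.34 at the transition state and an O6-C4 bond order of 0.24. What of the bonds already present in the partners? Here the calculation has a C2-N9 bond order of 2.11, an O8-C4 bond order of 1.59 and an O6-N9 bond order of 1.37. Where on the path does this place the structure? The two forming bonds have made 29% of their change in bond order on average, and this is an early transition state.

Which filled orbital lies nearer the empty orbital of the other partner? The gap from the HOMO of partner B to the LUMO of partner A at B3LYP-D3(BJ)/def2-SVP, 6.4 eV, is smaller than the gap from the HOMO of partner A to the LUMO of partner B at B3LYP-D3(BJ)/def2-SVP, 6.7 eV.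

Energies are the next thing to pin down, and their convention has to be clear. Unless something else is named, an energy here is a free energy (harmonic, 1 M) at ωB97M-V/def2-TZVP on geometries from B3LYP-D3(BJ)/def2-SVP in the gas phase, and a barrier is counted from the complex of the two partners. What does it cost to bend each partner into shape? The electronic distortion energy of partner B at B3LYP-D3(BJ)/def2-SVP in the gas phase, 5.9 kcal/mol, is smaller than that of partner A, 24.3 kcal/mol. Against that cost stands an electronic interaction energy of -18.1 kcal/mol between the two distorted partners at the transition state at B3LYP-D3(BJ)/def2-SVP in the gas phase.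

How high is the climb, and does the answer hang on the chosen method? The barrier in free energy (harmonic, 1 M) above the complex of the two partners in the gas phase, always with the saddle point and the minima on both sides as optimised at B3LYP-D3(BJ)/def2-SVP, comes to 20.2 kcal/mol at B3LYP-D3(BJ)/def2-SVP, 19.3 kcal/mol at B3LYP/6-31G(d), 18.1 kcal/mol at B3LYP-D3(BJ)/6-31G(d), 20.0 kcal/mol at PBE0-D3(BJ)/def2-SVP and 20.0 kcal/mol at ωB97M-V/def2-TZVP.

Where does the step end? The path closes with a reaction energy of -32.6 kcal/mol in free energy (harmonic, 1 M) between the minima at the two ends of the path at ωB97M-V/def2-TZVP//B3LYP-D3(BJ)/def2-SVP in the gas phase.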